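`C[c:5]1[n:7][n:9][cH:2][n:1][n:3]1.C[Si](C)(C)[C:4]#[CH:11]`

Notes to self. On the ring, C5 carries a methyl group and C2 a hydrogen; on the alkyne, C4 carries the trimethylsilyl group and C11 a hydrogen. The step as drawn: `C[c:5]1[n:7][n:9][cH:2][n:1][n:3]1.C[Si](C)(C)[C:4]#[CH:11]>>C[Si](C)(C)[C:4]1=[CH:11][C@:5]2(C)[N:7]=[N:9][C@H:2]1[N:1]=[N:3]2`. As drawn, from left to right, this step is a Diels-Alder reaction of an azine with an alkyne.

Left side: `C[c:5]1[n:7][n:9][cH:2][n:1][n:3]1` is a six-membered ring of two carbons, C5 and C2, and four nitrogens, N1, N3, N7 and N9. Its partner `[CH:11]#[C:4][Si](C)(C)C` has a triple bond between C4 and C11. Right side: a single bicyclic molecule, `C[Si](C)(C)C1=C[C@]2(C)N=N[C@H]1N=N2`.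

Two bonds form, C5-C11 and C2-C4: the methyl-bearing ring carbon bonds to the alkyne's hydrogen-bearing carbon, and the ring's hydrogen-bearing carbon bonds to the silyl-bearing carbon. C5 and C2 each end up with four neighbours, and both are drawn as stereocentres. C11-C4 is triple on the left and double on the right. C5-N3, N1-C2, C5-N7 and N9-C2 each drop to a single bond, while N3-N1 and N7-N9 each rise to a double bond. C5 and C2 are the bridgeheads, linked by three two-atom bridges: C11-C4, N3-N1 and N7-N9.

A reaction energy is the difference between the separate, relaxed molecules of the two sides; one set of geometries, optimised at B3LYP-D3(BJ)/def2-SVP, serves both levels; all energies are electronic energies in the gas phase. For this step the calculation gives a reaction energy of -32.1 kcal/mol at M06-2X/def2-TZVP and of -34.4 kcal/mol at ωB97M-V/def2-TZVP; the shift is -2.3 kcal/mol. Among the 182 steps counted for this class, the shift has a median of -3.1 kcal/mol, eight of ten from -4.0 kcal/mol to -2.2 kcal/mol; among those counted, this step lies inside that span. With a further step of this class in hand, the class's rule gives that step's reaction energy at ωB97M-V/def2-TZVP as the one at M06-2X/def2-TZVP less 3.1 kcal/mol; 0.9 kcal/mol is the margin (how far that span reaches from its median); that margin is on the change of level alone. For this step the rule yields -32.1 kcal/mol less 3.1 kcal/mol, that is -35.2 kcal/mol; the calculation at ωB97M-V/def2-TZVP has -34.4 kcal/mol; the difference, 0.8 kcal/mol, is inside the margin; without the median shift the two values lie 2.3 kcal/mol apart.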